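As drawn in `C[C:8]#[CH:7].CC(C)[S:2][OH:4]>>CC(C)[S@@:2]([C:8](C)=[CH2:7])=[O:4]`, C8 carries a methyl group and C7 carries a hydrogen, and a triple bond joins these two carbons. On the other side, S2 carries an isopropyl group and O4, and H4 sits on O4. In the product, S2 holds the isopropyl group, O4 and C8, the S2-O4 bond has gone from single to double, a double bond joins C8 to C7, and C7 is a methylene end that bears the former H4.

The step drawn here, read from left to right, is a syn addition of a sulfenic acid to an alkyne over five centres, giving the vinyl sulfoxide.

Partner A is `[CH:7]#[C:8]C`, which bears C7 and C8, and partner B is `CC(C)[S:2][OH:4]`, which bears S2, H4 and O4.

Read off the drawing, two bonds form, C7-H4 and C8-S2, and one breaks, O4-H4. H4 travels from oxygen to the terminal carbon, while sulfur takes up the carbon that bears the methyl group. Three matters are open. How long are these bonds at the transition state, and how far has each come there? Does H4 leave O4 at the pace at which it arrives at C7? And how does charge shift on the atoms that react?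

The optimised saddle point shows lengths of 1.45 Å for C7-H4 and 2.39 Å for C8-S2 and 1.16 Å for O4-H4 at the transition state. The breaking bond starts out with an O4-H4 distance of 0.98 Å at the reactant end of the path. The new bonds arrive at a C7-H4 distance of 1.09 Å at the product end of the path and a C8-S2 distance of 1.83 Å.

Distances alone give no common scale for progress across three different bonds, and bond orders offer one. Here, the charges are IAO charges and the bond orders are of Wiberg's kind, in the IAO basis, at B3LYP-D3(BJ)/def2-SVP. On that footing the structure has C7-H4 with a bond order of 0.36 at the transition state, C8-S2 with a bond order of 0.37 and O4-H4 with a bond order of 0.52. The bond order of C7-H4 at the transition state, 0.36, and that of C8-S2, 0.37, are about the same. The three forming and breaking bonds have made 39% of their change in bond order on average at the transition state, and the transition state is early. As for the hydrogen, along the path O4-H4 and C7-H4 change together, and O4-H4 and C7-H4 are about equally far along at the transition state. The path has a single stage.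

The charges on sulfur and on the receiving carbon can be read against their starting values. The calculation has S2 with a charge of 0.29 e at the reactant end of the path beside S2 with a charge of 0.56 e at the transition state. For the carbon it has C7 with a charge of -0.25 e at the reactant end of the path beside C7 with a charge of -0.36 e at the transition state.

Only now comes the height of the step. Unless something else is named, an energy here is an electronic energy at ωB97M-V/def2-TZVP on geometries from B3LYP-D3(BJ)/def2-SVP in the gas phase and a barrier is counted from the separated molecules. The step faces a barrier that comes to 14.4 kcal/mol above the separated molecules, in electronic energy at ωB97M-V/def2-TZVP//B3LYP-D3(BJ)/def2-SVP in the gas phase.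

What does it take to bring the two molecules into their transition-state shapes, and what comes back from their contact? The electronic distortion energy of partner A at B3LYP-D3(BJ)/def2-SVP in the gas phase, 19.0 kcal/mol, and that of partner B, 19.2 kcal/mol, are about the same. The 19.0 kcal/mol of electronic energy to distort partner A, the 19.2 kcal/mol of electronic energy to distort partner B and the electronic interaction energy of -29.8 kcal/mol between them add up to the barrier of 8.4 kcal/mol in electronic energy above the separated molecules at B3LYP-D3(BJ)/def2-SVP in the gas phase.

Where does the step end? The path closes with a reaction energy that comes to -30.8 kcal/mol between the separate, relaxed molecules of the two sides, in electronic energy at ωB97M-V/def2-TZVP//B3LYP-D3(BJ)/def2-SVP in the gas phase.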